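For `[n:10]1[n:9][c:5](-c2ccc(cc2)C(Nc2nc(N3CCN(CC3)C)nc(CC)n2)=O)[n:11][n:6][c:3]1C.C1[CH:4]=[CH:8]C1>>[C@:5]12([N:11]=[N:6][C@:3]([N:10]=[N:9]1)(C)[C@@H:8]1[C@H:4]2CC1)c1ccc(cc1)C(Nc1nc(CC)nc(N2CCN(CC2)C)n1)=O`, the forecaster reasoned that the tetrazine ring would act as the diene through C3 and C5, and that C8 and C4 of the cyclobutene would act as the dienophile. The forecaster was shown the drawings, the changing bonds, the method and what was asked, but no number. It assumed that both new bonds would form at a single saddle point.

How high should the barrier be? The forecaster judged that the cyclobutene would be less reactive than a cyclopropene and more reactive than a plain alkene. It reasoned that the cyclobutene had no donor groups to help. The forecaster expected the four ring nitrogens to activate the tetrazine. It expected the aryl group to add a modest activation through its para amide carbonyl. It thought the methyl group on C3 would donate slightly. The forecaster also reasoned that the barrier would include the loss of the attraction between the bound partners. It judged that loss considerable for so large a substrate. From these points the forecaster inferred a value for the barrier.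

Which new bond should be the shorter one at the saddle point? The forecaster reasoned that the two tetrazine carbons were unlike, so the two forming bonds should differ slightly. It expected the aryl group to make C5 the more electrophilic center. It thought the methyl group would make C3 less electrophilic. The forecaster concluded that C5-C4 should be the shorter forming bond, and that C3-C8 should be the longer one. It assumed that the symmetric dienophile would keep the difference small.

In kind, the step is a cycloaddition of an alkene to a tetrazine, as far as the bicycle that still holds nitrogen.

In the reactants C3 carries the methyl group and C5 the aryl ring, while C4 and C8 share the double bond of the cyclobutene. In the product C5-C4 and C3-C8 are new single bonds, C4-C8 has dropped to a single bond, and N11-N6 and N10-N9 have risen to double bonds.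

What is the barrier? Behind both geometries and energies stands a neural network potential named OrbMol v2. The potential was built to copy ωB97M-V with def2-TZVPD. Geometries and energies both include a correction from a small network taught on like steps at the potential's target DFT level. Barriers count from the complex of the two partners, in gas-phase electronic energy. The computation yields an activation barrier of 14.7 kcal/mol. The blind forecast of 18.0 kcal/mol for the barrier lies 3.3 kcal/mol over the calculated value. For the whole step it has a -23.4 kcal/mol reaction energy, between the path's two minima. The barrier is counted from one arrangement and conformer of the partners, and a lower one is not ruled out.

How far have the bonds changed at the transition state? Bond orders (Wiberg) and charges come from GFN2-xTB. The two new bonds show C5-C4 with a bond order of 0.27 in the transition structure and C3-C8 with a bond order of 0.31. The cyclobutene carbons show C4-C8 with a bond order of 1.52. Around C5 the ring has C5-N11 with a bond order of 1.23 and C5-N9 with a bond order of 1.24. Around C3 it has N6-C3 with a bond order of 1.23 and C3-N10 with a bond order of 1.23. The two nitrogen pairs show N11-N6 with a bond order of 1.54 and N10-N9 with a bond order of 1.54.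

What of the charge between the partners? The substrate has taken up electron density at the saddle point, and the cyclobutene has given up electron density at the saddle point.

How long are the new bonds? The product has C5-C4 at 1.55 Å in the path's last minimum and a C3-C8 distance of 1.54 Å at the path's end. The saddle point has C5-C4 of length 2.18 Å. The guess of 2.19 Å for C5-C4 is 0.01 Å longer than the calculated value. For the other new bond the optimised structure has a C3-C8 separation of 2.12 Å in the transition state. The guess of 2.28 Å for C3-C8 is 0.16 Å longer than the calculated value. The guess that C5-C4 would be the shorter forming bond did not hold, as C3-C8 is the shorter one at the saddle point.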